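`C1C[C:7]([CH:3]=[CH2:9])=[CH:2]C1.c1coc([CH:6]=[S:8])n1`

The ring in which the bonds change has six atoms, C9, C3, C7 and C2 from one molecule and C6 and S8 from the other, and it belongs to this reaction: `C1C[C:7]([CH:3]=[CH2:9])=[CH:2]C1.c1coc([CH:6]=[S:8])n1>>c1coc([C@@H:6]2[CH2:9][CH:3]=[C:7]3CCC[C@H:2]3[S:8]2)n1`. As drawn, from left to right, this step is a hetero-Diels-Alder reaction of a diene with a thiocarbonyl compound.

On the left, the diene is `[CH2:9]=[CH:3][C:7]1=[CH:2]CCC1`, a cyclopentene with a vinyl group on C7. Its two double bonds are C9-C3, out on the vinyl group, and C7-C2, in the five-membered ring. C9 is a terminal methylene, while C2 is a ring carbon with one hydrogen. The thiocarbonyl compound is `[S:8]=[CH:6]c1ncco1`, an oxazole whose carbon between oxygen and nitrogen carries a thioaldehyde group: C6 bears one hydrogen and is double-bonded to S8. On the right stands one molecule, `[CH:3]1=[C:7]2CCC[C@H:2]2[S:8][C@H:6](c2ncco2)[CH2:9]1`, a six-membered ring holding one sulfur, fused to the five-membered carbon ring along C7-C2. Two bonds are new: C9-C6 and C2-S8. No pair of bonded atoms comes apart. C9-C3 drops to a single bond, C7-C2 drops to a single bond, and C6-S8 drops to a single bond. C3-C7 rises to a double bond. In the product C9 is a ring methylene. C2 and C6 are stereocentres as drawn, each with one hydrogen, and the oxazole ring stands on C6.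

Throughout this class two molecules become one; everything here is at B3LYP-D3(BJ)/def2-SVP in the gas phase, the geometries and harmonic frequencies too; both reaction energies are differences between the separate, relaxed molecules of the two sides, product side less reactant side; each species counts as an ideal gas at 1 atm, 298.15 K; what is called the entropy term is minus the temperature times the change of entropy: plus where entropy is lost, minus where it is gained. A correction of +17.9 kcal/mol leads from this step's reaction energy of -37.5 kcal/mol in electronic energy to -19.6 kcal/mol in free energy. By itself the entropy term is +14.7 kcal/mol: of two molecules' translation and rotation only one molecule's is left in the product; zero-point energy and thermal enthalpy make up the other +3.2 kcal/mol of the correction. Over 30,148 computed steps of every class in which two molecules become one (up to 28 non-hydrogen atoms), the corrections centre on a median of +18.1 kcal/mol, with four in five between +16.0 kcal/mol and +19.8 kcal/mol; where no class is known, the rule by the count of molecules serves: add 18.1 kcal/mol to the electronic reaction energy and keep a margin of 2.1 kcal/mol. The margin is too narrow for some kinds of joining, though, whose correction is only about 15 kcal/mol. +17.9 kcal/mol is the median correction of 160 counted steps of this one class; four in five of them lie from +16.9 kcal/mol to +18.9 kcal/mol; this step's own correction lies inside that range. On a further step of the class the estimate of the reaction energy in free energy is its electronic reaction energy plus 17.9 kcal/mol, with a margin of 1.0 kcal/mol, and at least four in five of the counted corrections lie that near the median; neither margin says how accurate a reaction energy is at this level: each measures the spread of the correction. For this step the estimate by the count of molecules is -19.4 kcal/mol, the computed value -19.6 kcal/mol: 0.2 kcal/mol away, inside the count's margin of 2.1 kcal/mol. With the class's median, -37.5 kcal/mol plus 17.9 kcal/mol, the estimate for this step, -19.6 kcal/mol, meets the computed value to the tenth; on this step the class's rule is the closer of the two.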